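Which bonds have to be made and broken between the labelled atoms in `O=[C:5]=[CH:8]/[CH:3]=[C:9](/C(F)(F)F)[CH:6]=[CH2:1]>>O=[C:5]1[CH2:1][CH:6]=[C:9](C(F)(F)F)[CH:3]=[CH:8]1`, and what barrier does this step have? The step drawn here, read from left to right, is a six-electron ring closure of a dienylketene to a cyclohexa-2,4-dienone. C5-C1 is the one bond that has to be made, and no bond is drawn as broken outright. In the open chain of the reactant, C5 is the ketene carbon: it bears the oxygen and is doubly bonded to C8. C8 and C3 each bear one hydrogen, and C3 is doubly bonded to C9. C9 bears the trifluoromethyl group and is singly bonded to C6, which bears one hydrogen and is doubly bonded to C1, the methylene end of the chain. C5-C8 drops to a single bond, C8-C3 rises to a double bond, C3-C9 drops to a single bond, C9-C6 rises to a double bond, and C6-C1 drops to a single bond. In the product, the new bond C5-C1 closes a six-membered carbon ring, in which C5 is a ring carbonyl carbon and C1 a ring methylene. Gas phase, electronic energies, barriers from the reactant at its lowest located minimum; the geometries come from B3LYP-D3(BJ)/def2-SVP. The barrier of this step: 11.5 kcal/mol at B3LYP/def2-SVP; 9.9 kcal/mol at B3LYP-D3(BJ)/def2-SVP; the move, -1.6 kcal/mol. Eight of ten of the 115 steps of its class computed alike show a move between -3.6 kcal/mol and -1.0 kcal/mol, with a median of -2.0 kcal/mol: this step lies inside that span. With the median of the class added, the barrier at B3LYP/def2-SVP met the one at B3LYP-D3(BJ)/def2-SVP within 1.6 kcal/mol in eight of ten or more of the counted steps; the same sum and allowance serve for a next step computed alike. With nothing added this step's barriers at B3LYP/def2-SVP and at B3LYP-D3(BJ)/def2-SVP lie 1.6 kcal/mol apart; the class's median added gives a sum of 9.5 kcal/mol, 0.4 kcal/mol away: within the allowance. This step is one of the 115 steps counted.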